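A: Begin with what the forecaster could see. It had the drawn reactant `[H]/N=C/C(=C)C(=C)N`, the two drawn products `[CH-]=[NH2+]` and `C#CC(=C)N`, and the list of bonds that change. It had no energy, no length and no bond order from any calculation.

B: Then read me the drawing itself, before any reasoning.

A: With labels the reactant is `[H]/[N:6]=[CH:3]/[C:1](C(=C)N)=[CH2:2]`. C3 is the imine carbon, joined to N6 on one side and to C1 on the other. C2 is the methylene end on C1, and H2 is one of its hydrogens. C1-C3 breaks, C2-H2 breaks, and N6-H2 forms. The piece that leaves, `[NH2+:6]=[CH-:3]`, has two hydrogens on N6 and one on C3. What remains is `C=C(N)[C:1]#[CH:2]`, with C1 and C2 drawn as a triple bond.

B: What did the forecaster make of the way the hydrogen travels?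

A: The forecaster pictured N6, C3, C1, C2 and H2 as a closed cyclic array. It reasoned that such an array would force a bent path on the migrating hydrogen, and that this would weaken any help from the bonds changing jointly.

B: And of the products?

A: The forecaster judged the departing fragment to be carbene-like. It thought that making a triple bond would cost energy in its own right. It also argued that a vinylic hydrogen should be harder to remove than an allylic one, and that the distant amino group could give no help. From all this the forecaster concluded that the barrier would lie where fragmentations giving carbene-like pieces usually lie.

B: Where on the path did it place the saddle point?

A: The forecaster reasoned that costly products should give a product-like transition state. It expected C1-C3 to be stretched a long way there, and it expected C2-H2 to be extended as well, with the hydrogen already moving toward nitrogen.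

B: Now the geometry. Where does the carbon-carbon bond start, and where is it at the saddle point?

A: The optimised structures have C1-C3 at 1.49 Å at the reactant end of the path and C1-C3 at 2.27 Å at the transition state. The forecast of 2.15 Å for C1-C3 was 0.12 Å too short, which counts as a hit.

B: And the bond from carbon to the migrating hydrogen?

A: Its two values are C2-H2 at 1.09 Å at the reactant end of the path and C2-H2 at 1.71 Å at the transition state. On that distance, the forecast of 1.45 Å for C2-H2 was 0.26 Å too short.

B: Then the hydrogen must be somewhere near nitrogen. How near?

A: The new bond stands with N6-H2 at 1.11 Å, against N6-H2 at 1.03 Å at the product end of the path.

B: Lengths are one measure. What do the bond orders say?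

A: A convention comes in here: by bond order is meant the Wiberg bond order in the IAO basis, by charge the IAO charge, at B3LYP-D3(BJ)/def2-SVP. At the saddle point there is a bond order of 0.31 for C1-C3 at the transition state and a bond order of 0.20 for C2-H2. The new bond shows a bond order of 0.67 for N6-H2, and between the two carbons of the future alkyne there is a bond order of 2.45 for C1-C2.

B: How do the two bonds to H2 stand to one another?

A: At the transition state, C2-H2 and N6-H2 are about equally far along. As a mean, the three forming and breaking bonds have made 77% of their change in bond order on average at the transition state.

B: Which brings us to the character of the saddle point.

A: The blind forecast that the transition state would be late holds: the saddle point is late.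

B: The energy is left. Under which convention?

A: For what comes now, energies are given in electronic energy at ωB97M-V/def2-TZVP//B3LYP-D3(BJ)/def2-SVP in the gas phase, unless something else is named, and a barrier is counted from the minimum at the reactant end of the path. The two ends of the path are separated by a 68.7 kcal/mol reaction energy in electronic energy between the minima at the two ends of the path at ωB97M-V/def2-TZVP//B3LYP-D3(BJ)/def2-SVP in the gas phase.

B: And the height of the saddle point, with more than one functional if you have them?

A: Two other functionals come in beside it: a barrier in electronic energy above the minimum at the reactant end of the path at B3LYP-D3(BJ)/def2-SVP in the gas phase that comes to 86.9 kcal/mol, then a barrier in electronic energy above the minimum at the reactant end of the path at M06-2X/def2-TZVP//B3LYP-D3(BJ)/def2-SVP in the gas phase that comes to 87.5 kcal/mol. The reference calculation yields a barrier in electronic energy above the minimum at the reactant end of the path at ωB97M-V/def2-TZVP//B3LYP-D3(BJ)/def2-SVP in the gas phase that comes to 87.8 kcal/mol.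

B: Set beside the value named in advance?

A: The blind forecast of 68.0 kcal/mol for the barrier in electronic energy above the minimum at the reactant end of the path at ωB97M-V/def2-TZVP//B3LYP-D3(BJ)/def2-SVP in the gas phase was 19.8 kcal/mol too low.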